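`COC[C@@H:4]1[C:1](=O)[CH:2]=[C:8]1C(F)(F)F`

Study note, for later: what "the barrier" means for one saddle point. On the drawing, C4 carries the methoxymethyl group and a hydrogen. C8, next to it, carries the trifluoromethyl group. C1 is the carbonyl carbon, and C2 bears a hydrogen. The reactant holds a ring of four atoms.

The step as drawn: `COC[C@@H:4]1[C:1](=O)[CH:2]=[C:8]1C(F)(F)F>>COC/[CH:4]=[C:8](/C(F)(F)F)[CH:2]=[C:1]=O`. As drawn, from left to right, this step is an electrocyclic ring opening of a cyclobutenone to a vinylketene. Reading the two sides, C1-C4 breaks, C8-C4 rises to a double bond, C1-C2 rises to a double bond and C2-C8 drops to a single bond.

From the structures alone, the forecaster reasoned that opening the ring should pay, while the ketene would be a high-energy group that costs energy back. The forecaster thought the trifluoromethyl group on C8 would do little for the ketene. The methoxymethyl group on C4 was expected to act as a plain alkyl substituent. The forecaster concluded that the vinylketene should lie above the cyclobutenone. For the climb, the forecaster argued that the developing ketene conjugation would assist the breaking C1-C4 bond. It reasoned that an outward turn of the methoxymethyl group would carry no special penalty, but it mistook the direction: in the step as drawn, that group turns inward and ends cis to the ketene. The trifluoromethyl group on C8 was thought to change little.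

Now the energies. The level is ωB97M-V/def2-TZVP//B3LYP-D3(BJ)/def2-SVP in the gas phase and the energies are given in electronic energy, unless something else is named; a barrier is counted from the reactant at its lowest located minimum. For this saddle point the calculation arrives at a barrier of 30.3 kcal/mol in electronic energy above the reactant at its lowest located minimum at ωB97M-V/def2-TZVP//B3LYP-D3(BJ)/def2-SVP in the gas phase. The blind forecast of 31.0 kcal/mol for the barrier in electronic energy above the reactant at its lowest located minimum at ωB97M-V/def2-TZVP//B3LYP-D3(BJ)/def2-SVP in the gas phase came out 0.7 kcal/mol too high, which counts as a hit.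

Next, the kind of energy. Zero-point energy is the vibrational energy that a molecule keeps even in its lowest state. With that term the step has a barrier of 28.9 kcal/mol in electronic energy with zero-point energy above the reactant at its lowest located minimum at ωB97M-V/def2-TZVP//B3LYP-D3(BJ)/def2-SVP in the gas phase. Enthalpy comes next, with a barrier of 28.8 kcal/mol in enthalpy above the reactant at its lowest located minimum at ωB97M-V/def2-TZVP//B3LYP-D3(BJ)/def2-SVP in the gas phase. The harmonic treatment brings a barrier of 28.7 kcal/mol in free energy (harmonic, 1 atm) above the reactant at its lowest located minimum at ωB97M-V/def2-TZVP//B3LYP-D3(BJ)/def2-SVP in the gas phase. Its companion at the other standard state is a barrier of 28.7 kcal/mol in free energy (harmonic, 1 M) above the reactant at its lowest located minimum at ωB97M-V/def2-TZVP//B3LYP-D3(BJ)/def2-SVP in the gas phase. Treating the low modes after Grimme yields a barrier of 28.8 kcal/mol in free energy (low modes after Grimme, 1 atm) above the reactant at its lowest located minimum at ωB97M-V/def2-TZVP//B3LYP-D3(BJ)/def2-SVP in the gas phase. The last entry of this series is a barrier of 28.8 kcal/mol in free energy (low modes after Grimme, 1 M) above the reactant at its lowest located minimum at ωB97M-V/def2-TZVP//B3LYP-D3(BJ)/def2-SVP in the gas phase.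

Now keep the geometries and change the level. The barrier in electronic energy above the reactant at its lowest located minimum in the gas phase, always with the saddle point and the minima on both sides as optimised at B3LYP-D3(BJ)/def2-SVP, comes to 27.0 kcal/mol at B3LYP-D3(BJ)/def2-SVP, 29.8 kcal/mol at PBE0-D3(BJ)/def2-SVP, 32.4 kcal/mol at ωB97X-D/def2-SVP and 30.3 kcal/mol at ωB97M-V/def2-TZVP. Written as a shift, set against B3LYP-D3(BJ)/def2-SVP, PBE0-D3(BJ)/def2-SVP//B3LYP-D3(BJ)/def2-SVP raises the barrier, counted from the reactant at its lowest located minimum, by 2.9 kcal/mol, both in electronic energy in the gas phase. In the same terms, set against B3LYP-D3(BJ)/def2-SVP, ωB97X-D/def2-SVP//B3LYP-D3(BJ)/def2-SVP raises the barrier, counted from the reactant at its lowest located minimum, by 5.4 kcal/mol, both in electronic energy in the gas phase.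

The solvent comes last. Going from the gas phase to a conductor-like polarizable continuum model of acetonitrile at B3LYP-D3(BJ)/def2-SVP, in electronic energy, raises the barrier, counted from the reactant at its lowest located minimum, by 1.3 kcal/mol. The second model of that solvent goes with it: going from the gas phase to the SMD (solvation model based on density) continuum model of acetonitrile at B3LYP-D3(BJ)/def2-SVP, in electronic energy, raises the barrier, counted from the reactant at its lowest located minimum, by 1.7 kcal/mol. The other solvent comes next. Going from the gas phase to a conductor-like polarizable continuum model of toluene at B3LYP-D3(BJ)/def2-SVP, in electronic energy, moves the barrier, counted from the reactant at its lowest located minimum, by 0.7 kcal/mol, which counts as about the same. Its second model completes the set: going from the gas phase to the SMD (solvation model based on density) continuum model of toluene at B3LYP-D3(BJ)/def2-SVP, in electronic energy, raises the barrier, counted from the reactant at its lowest located minimum, by 1.2 kcal/mol.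

Where does the step lead? The path has a reaction energy in electronic energy between the minima at the two ends of the path at ωB97M-V/def2-TZVP//B3LYP-D3(BJ)/def2-SVP in the gas phase that comes to -3.4 kcal/mol. The geometry's own level shows a reaction energy in electronic energy between the minima at the two ends of the path at B3LYP-D3(BJ)/def2-SVP in the gas phase that comes to -5.3 kcal/mol. The separate molecules give a reaction energy in electronic energy between the separate, relaxed molecules of the two sides at ωB97M-V/def2-TZVP//B3LYP-D3(BJ)/def2-SVP in the gas phase that comes to -3.2 kcal/mol. The blind forecast of 6.0 kcal/mol for the reaction energy in electronic energy between the separate, relaxed molecules of the two sides at ωB97M-V/def2-TZVP//B3LYP-D3(BJ)/def2-SVP in the gas phase came out 9.2 kcal/mol too high.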